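How high is the climb in this one step? I write it down: `[CH:2](=[CH2:5])[C:9](C)([O:7][c:6]1[cH:1]c(N)cc2c1cc([nH]2)C(=O)OC)C>>c1c([nH]c2C=C([C@H:1]([CH2:5][CH:2]=[C:9](C)C)[C:6](c21)=[O:7])N)C(=O)OC`. The drawing shows a Claisen shift of an allyl aryl ether.

I read the labels one by one. C5-C1 forms and C9-O7 breaks. C6-C1 turns into a single bond. O7-C6 rises to a double bond. C2-C9 turns into a double bond. C5-C2 falls to a single bond.

Now the neighbours. C9 carries two methyl groups. C5 is a methylene end, joined to C2. C1 carries a hydrogen and sits next to the carbon with the amino group. C6 carries O7. The ester group sits on the five-membered ring. None of the labelled atoms belongs to that ring. In the product C1 carries its hydrogen and the new chain, and C6 is a ketone carbon.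

I have the bonds, so I turn to the transition state. How long are the forming bond and the breaking bond there? The optimised structure has 2.23 Å for C5-C1 and 2.05 Å for C9-O7 in the transition state. Beside those I set a C9-O7 distance of 1.46 Å at the path's start and a C5-C1 distance of 1.56 Å in the path's last minimum.

How much bond does each pair of atoms share at the saddle point? GFN2-xTB gave the bond orders, of Wiberg's kind. The forming and breaking bonds carry a C5-C1 bond order of 0.30 in the transition structure and a C9-O7 bond order of 0.32. What about the ring side, at C6? There I find a C6-C1 bond order of 1.24 and an O7-C6 bond order of 1.41. And the chain, at C2? I read a C2-C9 bond order of 1.35 and a C5-C2 bond order of 1.54.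

That settles the geometry for me. Now I return to my question. The source of energies and structures is OrbMol v2 (a neural network potential). Gas-phase electronic energy is meant, counted from the reactant-side minimum, if nothing else is said. The calculation returns a 28.1 kcal/mol barrier. One thing remains for me to ask: where does the step finish? The computed step has a reaction energy of -4.9 kcal/mol from one end of the path to the other. The path was followed from a single initial conformer. The potential approximates ωB97M-V/def2-TZVPD. The energy of the saddle point was lowered by three tenths of a kcal/mol, to agree with DFT on similar steps.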